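Question: for the ring opening `[H]/N=[C:1]1\[C-:8](C)[CH2:2][N+:5]1(C)C>>[H]/N=[C:1](\[C:8](C)=[CH2:2])[N:5](C)C`, describe from the structures what must happen, and then trace the reaction along its computed path.

Answer. The reactant `[H]/N=[C:1]1\[C-:8](C)[CH2:2][N+:5]1(C)C` holds a ring of four atoms: C1, C8, C2 and N5. N5 is a quaternary nitrogen with a formal positive charge; it carries two methyl groups and is bonded to both C1 and C2. C8 bears the formal negative charge and one methyl group, and it sits between C1 and C2. C1 carries an exocyclic imine nitrogen with one hydrogen. C2 is a methylene group. The two formal charges therefore stand on ring atoms that face each other across the ring, each joined to C1 on one side and to C2 on the other.

The product `[H]/N=[C:1](\[C:8](C)=[CH2:2])[N:5](C)C` is an open chain and shows no formal charge. Reading one drawing against the other, N5-C2 breaks, which opens the ring. C8-C2 rises to a double bond, so C2 ends as a terminal methylene carbon. N5 stays attached to C1 and keeps its two methyl groups, now as a neutral dimethylamino group. The imine on C1 is drawn the same on both sides. The four reacting atoms are exactly the ring atoms, so the transition state has them in a ring of four.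

Three things are open. How does the energy run as N5-C2 stretches? Where on the path does the transition state lie? How high is the barrier?

Two conventions come before any number. On the energies, what follows is electronic energy at B3LYP-D3(BJ)/def2-SVP in the gas phase wherever nothing else is named, with each barrier counted from the minimum at the reactant end of the path. On the bonding, the bond orders are of Wiberg's kind, in the IAO basis.

The bond to watch throughout is N5-C2, the only one that is drawn as broken. Its length and bond order say how much of the ring closure is still there at a given place. Near the start of the stretch the calculation gives this state of the ring: at 5% of the stretch of the path in which the bonds change the electronic energy at B3LYP-D3(BJ)/def2-SVP in the gas phase is 7.6 kcal/mol above the minimum at the reactant end of the path, with N5-C2 at 1.67 Å (bond order 0.85).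

Next comes the location of the saddle point. According to the calculation, the transition state comes at 37% of the stretch of the path in which the bonds change. On the same question, judged by how far the bond changes have come, the transition state is early.

Beyond the saddle point the thing to look at is again the separation of N5 and C2, together with what remains of the bond order between them. In the calculation, at 48% of the stretch of the path in which the bonds change the electronic energy at B3LYP-D3(BJ)/def2-SVP in the gas phase is 14.1 kcal/mol above the minimum at the reactant end of the path, with N5-C2 at 1.98 Å (bond order 0.44). For the progress of the breaking bond itself, N5-C2 reaches half of its change at 46% of the stretch of the path in which the bonds change.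

Does the path pause anywhere between ring and open chain? The calculation finds that the path runs in one stage.

What remains is the height of the climb. For the geometry's own level the calculation gives a barrier of 15.3 kcal/mol in electronic energy above the minimum at the reactant end of the path at B3LYP-D3(BJ)/def2-SVP in the gas phase. Single-point energies on the same geometries give a barrier of 18.7 kcal/mol in electronic energy above the minimum at the reactant end of the path at ωB97M-V/def2-TZVP//B3LYP-D3(BJ)/def2-SVP in the gas phase.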